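`C/[CH:7]=[CH:2]/[CH2:3][B-:9](F)(F)[N+:6](C(F)F)=[CH2:8]`

Start with what stays the same in both reactions, and keep the structure in front of you. Each has a four-carbon chain with one double bond, attached through its end carbon C3 to a boron, B9, that carries two fluorines and a formal negative charge. B9 is bonded to a positively charged nitrogen, N6, and N6 is double-bonded to a methylene end, C8. Here is the difluoromethyl member as a reaction: `C/[CH:7]=[CH:2]/[CH2:3][B-:9](F)(F)[N+:6](C(F)F)=[CH2:8]>>C[C@@H:7]([CH2:8][N:6](C(F)F)[B:9](F)F)[CH:2]=[CH2:3]`. Read it atom by atom. C8 bonds to C7, the carbon that bears the methyl group, and C7-C8 forms. In the same step C3-B9 breaks. C2-C3 rises to a double bond, C7-C2 drops to a single bond, and N6-C8 drops to a single bond. The reacting atoms form a ring of six atoms, a boat in both members.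

What changes? One group, on N6: difluoromethyl in one member, cyclopropyl in the other, `[CH2:8]=[N+:6](C1CC1)[B-:9](F)(F)[CH2:3]/[CH:2]=[CH:7]/C`. Where does it sit? N6 neither gains nor loses a bond as drawn, but it stands next to C8, which gains one, and next to B9, which loses one. Two questions are open for you. What does this one group do to the barrier? And what does it do at the transition state?

Take the barrier first. What follows is electronic energy at ωB97M-V/def2-TZVP on geometries from B3LYP-D3(BJ)/def2-SVP in the gas phase, with each barrier counted from the reactant at its lowest located minimum, wherever nothing else is named. In the calculation, going from the cyclopropyl member to the difluoromethyl member lowers the barrier in electronic energy above the reactant at its lowest located minimum at ωB97M-V/def2-TZVP//B3LYP-D3(BJ)/def2-SVP in the gas phase by 7.2 kcal/mol, from 15.4 kcal/mol to 8.2 kcal/mol.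

Now go to the two transition states. Bond orders are Wiberg bond orders in the IAO basis and charges are IAO charges, at B3LYP-D3(BJ)/def2-SVP. The group stands on N6, and C8 is the neighbour that takes up the new bond. What charge sits on C8 at each saddle point? The charge on C8 at the transition state of the difluoromethyl member, -0.09 e, is more positive than that at the transition state of the cyclopropyl member, -0.12 e. Look along the ring to the other atoms: the two members are about the same in the charge on C7, the charge on C3 and the charge on B9, all at the transition state. How far have C7-C8 and C3-B9 come, as a pair? The mean share of their change in bond order that the two forming and breaking bonds have made at the transition state of the difluoromethyl member, 33%, is smaller than that at the transition state of the cyclopropyl member, 44%. Place each saddle point on the path from reactant to product: the transition state of the difluoromethyl member is early, and the transition state of the cyclopropyl member is central. How evenly do the bonds change? The synchronicity at the transition state of the cyclopropyl member, 0.96, is larger than that at the transition state of the difluoromethyl member, 0.82. Where does each step end? The reaction energy in electronic energy between the reactant and the product, each at its lowest located minimum at ωB97M-V/def2-TZVP//B3LYP-D3(BJ)/def2-SVP in the gas phase for the difluoromethyl member, -33.8 kcal/mol, is lower than that for the cyclopropyl member, -27.4 kcal/mol.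

Now, does the mean share of bond change go along with the barrier here?

In this pair the lower barrier in electronic energy above the reactant at its lowest located minimum at ωB97M-V/def2-TZVP//B3LYP-D3(BJ)/def2-SVP in the gas phase goes with the smaller mean share of their change in bond order that the two forming and breaking bonds have made at the transition state.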